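Bonds to make and break in `Clc1cccc([C:2]#[C:3][CH2:1][O:5][CH:8]=[CH2:9])c1>>Clc1cccc([C:2]([CH2:9][CH:8]=[O:5])=[C:3]=[CH2:1])c1`: C9-C2 has to form, O5-C1 has to break. As drawn, from left to right, this step is a propargyl Claisen-type [3,3]-sigmatropic rearrangement to an allene. Now the reactant, group by group. It is an ether: O5 carries two carbon groups. On one side sits C1, a methylene carbon joined to O5 and to C3. On the other side sits the vinyl group: C8 bears O5 and one hydrogen, and C9 is a terminal methylene end, double-bonded to C8. C3 and C2 make up the alkyne, a carbon-carbon triple bond. Neither of them bears a hydrogen: C3 is joined to C1, and C2 holds the aryl ring. That ring is a benzene ring of six carbons with one chlorine, which stands meta to the ring carbon holding C2. The ring and the chlorine take part in none of the bond changes. The reacting chain runs C2, C3, C1, O5, C8, C9. C9-C2 joins its two ends, and O5-C1 is the bond at its middle. Four other bonds change order: C8-O5 rises to a double bond, C9-C8 drops to a single bond, C1-C3 rises to a double bond, and C3-C2 goes from triple to double. At the saddle point the reacting atoms form a ring of six atoms. New in the product are the aldehyde, with O5 now the carbonyl oxygen on C8, and the allene running C2, C3, C1. C9 is now a methylene link between C8 and C2, and C2 bears both C9 and the aryl ring. On geometries from B3LYP-D3(BJ)/def2-SVP throughout: electronic energies in the gas phase, with barriers from the reactant at its lowest located minimum. This step's barrier reads 36.1 kcal/mol at M06-2X/def2-TZVP and 34.2 kcal/mol at ωB97M-V/def2-TZVP, a move by -1.9 kcal/mol. For that change the class's median is -1.2 kcal/mol over 112 steps computed alike; eight of ten lie between -1.8 kcal/mol and -0.9 kcal/mol; this step lies under the lower end of that span. In eight of ten or more of these steps the class's median, added to the barrier at M06-2X/def2-TZVP, gave the barrier at ωB97M-V/def2-TZVP to within 0.6 kcal/mol: on a next step of the class computed alike allow for that much. Tried on this step: 34.9 kcal/mol expected, 34.2 kcal/mol found at ωB97M-V/def2-TZVP: off by 0.7 kcal/mol, outside the allowance.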